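`N#CC[N:8]=[N+:1]=[N-:4].C[C:3]#[C:2]c1cccc(C#N)c1`

Notes to self on this step. Two bonds to make, N8-C3 and N4-C2, and none to break outright: `N#CC[N:8]=[N+:1]=[N-:4].C[C:3]#[C:2]c1cccc(C#N)c1>>C[c:3]1[n:8](CC#N)[n:1][n:4][c:2]1-c1cccc(C#N)c1`. Read the left side atom by atom. In the azide, N8 carries the cyanomethyl group, N1 is the central nitrogen with the formal plus charge, and N4 is the terminal nitrogen with the formal minus charge. In the alkyne, C3 carries the methyl group and C2 carries the aryl ring, whose cyano group is meta to the alkyne. So N8 bonds to the carbon with the methyl group, and N4 bonds to the carbon with the aryl ring. Both cyano groups stay as drawn, and the methylene carbon stays on N8. The product has a five-membered ring of three nitrogens and two carbons, with the methyl group and the aryl ring on neighbouring ring carbons.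

As drawn, from left to right, this step is a 1,3-dipolar cycloaddition of an azide to an alkyne.

Two drawn bonds also need watching: C3-C2 is the triple bond of the alkyne on the left and a ring bond on the right, and N1-N4 belongs to the azide on the left and to the ring on the right.

Conventions for everything below: the level is B3LYP-D3(BJ)/def2-SVP in the gas phase, the energies are given in electronic energy and a barrier is counted from the complex of the two partners, unless something else is named. Also, by bond order is meant the Wiberg bond order in the IAO basis.

The pairs to watch along the path are N8-C3 and N4-C2, and at 3% of the stretch of the path in which the bonds change, the electronic energy at B3LYP-D3(BJ)/def2-SVP in the gas phase is 17.0 kcal/mol above the complex of the two partners, with N8-C3 at 2.47 Å (bond order 0.08), N4-C2 at 2.52 Å (0.07).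

Where does the transition state lie along this stretch? The transition state is reached at 28% of the stretch of the path in which the bonds change. How high is that saddle point? The calculation finds a barrier that comes to 22.1 kcal/mol above the complex of the two partners, in electronic energy at B3LYP-D3(BJ)/def2-SVP in the gas phase. Right beside it stands a barrier that comes to 25.6 kcal/mol above the complex of the two partners, in electronic energy at ωB97M-V/def2-TZVP//B3LYP-D3(BJ)/def2-SVP in the gas phase. How far have the two forming bonds got at that saddle point? The two forming bonds have made 21% of their change in bond order at the transition state, on average: by that measure (under 40% early, over 60% late) it is early; where it lies on the way, in per cent of the stretch, is another measure.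

Along the path the bonds change in one stage.

Past the saddle point, the atoms to read again are N8 with C3 and N4 with C2, and at 76% of the stretch of the path in which the bonds change, the electronic energy at B3LYP-D3(BJ)/def2-SVP in the gas phase is 15.2 kcal/mol below the complex of the two partners, with N8-C3 at 1.71 Å (bond order 0.88), N4-C2 at 1.65 Å (0.95).

Still to come, from the point at 76% of that stretch the energy has 50.4 kcal/mol yet to fall to the minimum at the product end of the path. For the whole step the calculation gives a reaction energy that comes to -65.6 kcal/mol between the minima at the two ends of the path, in electronic energy at B3LYP-D3(BJ)/def2-SVP in the gas phase.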